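Seeing the two structures side by side, the forecaster thought of a strong bond to hydrogen being asked to add across a cumulated double bond. The reaction as drawn is `[H]/N=[CH:3]\C.N=[C:7]=[N:1]C=O>>[H]/N=[C:7]([NH:1]C=O)/[C:3](C)=N/[H]`. To fix the names, partner A is `[H]/N=[CH:3]\C`, which bears C3 and H3, and partner B is `N=[C:7]=[N:1]C=O`, which bears N1 and C7. H3 has to leave C3 and end up on N1, and C3 has to join C7, so the four reacting atoms have to meet in one small ring.

The forecaster reasoned that a hydrogen moving inside such a ring would have to travel along a bent line. It reasoned that the lone pair on N1 would be poorly placed to receive H3 while the carbon-carbon bond was being made. The forecaster expected these two handicaps, along with the strength of the bond from an imine carbon to hydrogen, to make the climb a hard one. Some relief was expected from the substituents. The forecaster thought that the formyl group on N1 would make C7 readier to accept attack, and that the methyl group on C3 would steady any positive character arising there. The forecaster also assumed that bonding at C7 would give back part of the cost of bending the cumulene. From all this it guessed a barrier that would be demanding yet still within the range of a strongly heated reaction.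

On geometry, the forecaster argued that the bond from C3 to H3 should be much weakened before N1 could take the hydrogen. It therefore expected H3 to lie roughly between its two partners, a shade closer to nitrogen than to carbon. The transition state as a whole was expected to be central.

Now to the optimised saddle point, starting with the hydrogen. The bond that breaks starts from a C3-H3 distance of 1.11 Å at the reactant end of the path, and the saddle point shows a C3-H3 distance of 1.29 Å at the transition state. The forecast of 1.38 Å for C3-H3 was 0.09 Å too long, which counts as a hit. On the nitrogen side the calculation finds an N1-H3 distance of 1.46 Å, on the way to an N1-H3 distance of 1.02 Å at the product end of the path. For this contact, the blind forecast of 1.32 Å for N1-H3 at the transition state was 0.14 Å too short, which counts as a hit. Even so, the guess that H3 would lie a shade closer to nitrogen does not hold: it lies closer to carbon. The carbon-carbon contact stands at a C7-C3 distance of 1.86 Å. The vibration that carries the system over the top has a single imaginary frequency of 1514i cm-1; within it, C3-H3 makes up 56% of the stretching of the three forming and breaking bonds in the imaginary mode and N1-H3 makes up 42% of the stretching of the three forming and breaking bonds in the imaginary mode.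

How far have the bonds come at that point? A word on definitions: the bond orders are of Wiberg's kind, in the IAO basis and the charges are IAO charges, at B3LYP-D3(BJ)/def2-SVP. By that measure, C7-C3 has covered 50% of the way to its product bond order at the transition state, N1-H3 has covered 31% of the way to its product bond order and C3-H3 has covered 55% of the way to its product bond order. Across the set, the three forming and breaking bonds have made 45% of their change in bond order on average. As to where the saddle point lies along the path, the blind forecast that the transition state would be central holds: this is a central transition state.

That leaves the height of the climb. For the energies, what follows is electronic energy at ωB97M-V/def2-TZVP on geometries from B3LYP-D3(BJ)/def2-SVP in the gas phase wherever nothing else is named, with each barrier counted from the complex of the two partners. Splitting the climb into its parts for the two molecules, the 22.2 kcal/mol of electronic energy to distort partner A, the 36.4 kcal/mol of electronic energy to distort partner B and the electronic interaction energy of 3.7 kcal/mol between them add up to the barrier of 62.3 kcal/mol in electronic energy above the separated molecules at B3LYP-D3(BJ)/def2-SVP in the gas phase. The step ends with a reaction energy of -34.3 kcal/mol in electronic energy between the minima at the two ends of the path at ωB97M-V/def2-TZVP//B3LYP-D3(BJ)/def2-SVP in the gas phase. A second functional on the same geometries returns a barrier of 71.8 kcal/mol in electronic energy above the complex of the two partners at M06-2X/def2-TZVP//B3LYP-D3(BJ)/def2-SVP in the gas phase. The reference method yields a barrier of 70.8 kcal/mol in electronic energy above the complex of the two partners at ωB97M-V/def2-TZVP//B3LYP-D3(BJ)/def2-SVP in the gas phase. The blind forecast of 38.0 kcal/mol for the barrier in electronic energy above the complex of the two partners at ωB97M-V/def2-TZVP//B3LYP-D3(BJ)/def2-SVP in the gas phase was 32.8 kcal/mol too low.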